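Start with what you can read off the drawing: `C[B:4](C)[CH2:3]/[CH:7]=[CH:5]/c1ccccc1>>C[B:4](C)[C@H:5](c1ccccc1)[CH:7]=[CH2:3]`. On the left, B4 carries two methyl groups and sits on the methylene carbon C3. Next along the chain comes C7, joined by a double bond to C5, and C5 carries the phenyl ring. On the right, B4 still has its two methyl groups, but it sits on C5, which keeps the phenyl ring and a hydrogen, while C7 and C3 make up a terminal vinyl group. So what must change? B4-C5 forms and B4-C3 breaks. C7-C5 drops to a single bond and C3-C7 rises to a double bond. The step drawn here, read from left to right, is a 1,3-borotropic shift of an allylboron compound.

What would you expect if all you had were these structures? The forecaster pictured the boron sliding along the pi system through a cyclic arrangement of B4, C3, C7 and C5. It concluded that the shift should be one concerted event with a single transition state. The forecaster reasoned that the double bond would lose its conjugation with the phenyl ring. It expected the product to lie above the reactant and the transition state to be late. The forecaster argued that the phenyl ring would ease the charge building at C5 and that the boron would stay in touch with the pi system. Both effects should temper the barrier. The forecaster reasoned that B4-C3 would be easy to stretch and that B4-C5 would tighten only near the end of the path. It concluded that B4-C3 would change before B4-C5.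

Now follow the path from the reactant end, and keep two conventions in mind. The level is B3LYP-D3(BJ)/def2-SVP in the gas phase and the energies are given in electronic energy, unless something else is named; a barrier is counted from the minimum at the reactant end of the path. By bond order is meant the Wiberg bond order in the IAO basis.

Where does the transition state lie? The transition state lies at 66% of the stretch of the path in which the bonds change. The atoms to watch there are B4, C3 and C5. 66% into the stretch of the path in which the bonds change, the electronic energy at B3LYP-D3(BJ)/def2-SVP in the gas phase stands at 16.2 kcal/mol above the minimum at the reactant end of the path; B4-C5 is 1.76 Å long (bond order 0.63), B4-C3 is 1.97 Å long (0.47). On its place along the path, the blind forecast that the transition state would be late holds: judged by how far the bond changes have come, the transition state is late.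

How high is the climb? It comes to a 12.9 kcal/mol barrier in electronic energy above the minimum at the reactant end of the path at ωB97M-V/def2-TZVP//B3LYP-D3(BJ)/def2-SVP in the gas phase. Beside that stands a 16.2 kcal/mol barrier in electronic energy above the minimum at the reactant end of the path at B3LYP-D3(BJ)/def2-SVP in the gas phase. The blind forecast of 18.0 kcal/mol for the barrier in electronic energy above the minimum at the reactant end of the path at B3LYP-D3(BJ)/def2-SVP in the gas phase came out 1.8 kcal/mol too high, which counts as a hit.

What of the shape of the path? The blind forecast that the path would run in one stage holds: the path has a single stage. As to the sequence of the two bonds at boron, the forecast that B4-C3 would change before B4-C5 along the path has the numbers leaning against it: at the transition state they put B4-C5 ahead, though not by enough on every measure for a firm call.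

Now move on past the saddle point and look at B4 once more. 98% into the stretch of the path in which the bonds change, the electronic energy at B3LYP-D3(BJ)/def2-SVP in the gas phase stands at 9.2 kcal/mol above the minimum at the reactant end of the path; B4-C5 is 1.61 Å long (bond order 0.88), B4-C3 is 2.65 Å long (0.12). The point at 98% of that stretch is not the path's end: its energy stands 3.3 kcal/mol above the minimum at the product end of the path. The calculation gives a reaction energy of 5.9 kcal/mol in electronic energy between the minima at the two ends of the path at B3LYP-D3(BJ)/def2-SVP in the gas phase.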